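The three-nitrogen chain of `C/[N:5]=[N+:8](\C)[N-:4]C(=O)CC#N` ends in N5, which bears a methyl group, and in N4, which bears the cyanoacetyl group; the middle nitrogen N8 carries a methyl group and the formal positive charge, and N4 carries the formal negative charge. Its partner is the terminal alkyne `C#COC` in the methoxy member and `C#CC` in the methyl member. The reaction as drawn is `C/[N:5]=[N+:8](\C)[N-:4]C(=O)CC#N.CO[C:9]#[CH:3]>>CO[C:9]1=[CH:3][N:4](C(=O)CC#N)[N:8](C)[N:5]1C`: N5-C9 and N4-C3 form, and a ring of five atoms closes. The one change sits on C9, an atom that gains a bond to N5: a methoxy group in one member, a methyl group in the other. C3, the terminal carbon with its hydrogen, stands next to it.

The forecaster reasoned that the acyl group would pull electron density from N4 and leave N5 as the nucleophilic end of the dipole. A methoxy group on C9 should donate strongly into the triple bond and polarize it, with C3 electron-rich and C9 ready to accept a nucleophile. The forecaster expected only a weak polarization from a methyl group. N5 would then meet C9 and N4 would meet C3 in a good match for the methoxy alkyne, while the forecaster expected a poorer match for the methyl alkyne. The forecaster concluded that the methoxy member would have the lower barrier; it guessed a size for the gap as well.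

The level is ωB97M-V/def2-TZVP//B3LYP-D3(BJ)/def2-SVP in the gas phase and the energies are given in electronic energy, unless something else is named; a barrier is counted from the separated molecules. The blind forecast that the methoxy member would have the lower barrier holds: the barrier in electronic energy above the separated molecules at ωB97M-V/def2-TZVP//B3LYP-D3(BJ)/def2-SVP in the gas phase for the methoxy member, 10.1 kcal/mol, is lower than that for the methyl member, 13.5 kcal/mol. On the size of the gap, the blind forecast of 3.0 kcal/mol for the gap by which the methoxy member would lie below the other, both barriers taken in electronic energy above the separated molecules at ωB97M-V/def2-TZVP//B3LYP-D3(BJ)/def2-SVP in the gas phase, came out 0.4 kcal/mol too small, which counts as a hit. In the calculation, the barrier in electronic energy above the separated molecules at ωB97M-V/def2-TZVP//B3LYP-D3(BJ)/def2-SVP in the gas phase of the methoxy member lies 3.4 kcal/mol below that of the methyl member. The geometry optimisation gives a second pair of barriers: the barrier in electronic energy above the separated molecules at B3LYP-D3(BJ)/def2-SVP in the gas phase for the methyl member, 7.9 kcal/mol, is higher than that for the methoxy member, 4.7 kcal/mol.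

What do the two transition states look like? The bond orders are of Wiberg's kind, in the IAO basis and the charges are IAO charges, at B3LYP-D3(BJ)/def2-SVP. A group on C9 points the question at N5-C9 and at N4-C3, the two bonds that form. N4-C3 and N5-C9 are about equally far along at the transition state of the methyl member. How evenly do the bonds change across the pair? The synchronicity at the transition state of the methyl member, 0.98, is larger than that at the transition state of the methoxy member, 0.91. For the rest of the bonding at the saddle point, the two members are about the same in the mean share of their change in bond order that the two forming bonds have made, the charge on N5 and the charge on N4, all at the transition state. As to the position along the path, the transition state is early in both members.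

The step ends in the rings `COC1=CN(C(=O)CC#N)N(C)N1C` and `CC1=CN(C(=O)CC#N)N(C)N1C`. The reaction energy in electronic energy between the separate, relaxed molecules of the two sides at ωB97M-V/def2-TZVP//B3LYP-D3(BJ)/def2-SVP in the gas phase for the methyl member, -60.8 kcal/mol, is higher than that for the methoxy member, -70.8 kcal/mol.

There remain the two alkyne carbons at the transition state. On the carbon that carries the changed group, the charge on C9 at the transition state of the methyl member, -0.03 e, is more negative than that at the transition state of the methoxy member, 0.14 e. At the terminal carbon, the charge on C3 at the transition state of the methyl member, -0.19 e, is more positive than that at the transition state of the methoxy member, -0.30 e. Which of these charges goes with the barrier here?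

In this pair the lower barrier in electronic energy above the separated molecules at ωB97M-V/def2-TZVP//B3LYP-D3(BJ)/def2-SVP in the gas phase goes with the more negative charge on C3 at the transition state.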